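`O=[N+]([O-])c1cccc([CH2:4]/[CH:7]=[CH:10]\[CH:2]=[CH:8]/[CH:1]=[CH2:3])c1>>O=[N+]([O-])c1cccc(/[CH:4]=[CH:7]/[CH:10]=[CH:2]\[CH:8]=[CH:1]/[CH3:3])c1`

`NC(=O)[CH2:4]/[CH:7]=[CH:10]\[CH:2]=[CH:8]/[CH:1]=[CH2:3]>>NC(=O)/[CH:4]=[CH:7]/[CH:10]=[CH:2]\[CH:8]=[CH:1]/[CH3:3]`

As drawn, from left to right, either reaction is a [1,7]-sigmatropic hydrogen shift.

Common to both reactions is an open chain of seven carbons, running C4, C7, C10, C2, C8, C1, C3, with double bonds drawn at C7-C10, C2-C8 and C1-C3. C3 is a terminal methylene carbon. C4, at the opposite end of the chain, is a saturated carbon that carries two hydrogens, one of them H4. Each reactant is a conjugated triene with a substituent on its saturated end.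

The same change of bonds is drawn for the 3-nitrophenyl member and the carbamoyl member: H4 passes from one end of the chain to the other, so the H4-C4 bond breaks and the H4-C3 bond forms. In the same step C4-C7, C10-C2 and C8-C1 rise to double bonds, and C7-C10, C2-C8 and C1-C3 drop to single bonds.

The one group that differs stands on C4, the carbon at which the breaking bond sits. In the 3-nitrophenyl member, C4 is bonded to a carbon of a benzene ring, and a nitro group stands on that ring in the meta position. In the carbamoyl member, C4 is bonded to the carbon of a carbonyl group, which also bears an amino group. The other chain atoms carry hydrogens alone.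

The products are again trienes of seven carbons: C3 is now a methyl carbon, with the former H4 among its three hydrogens, and C4, a carbon of the double bond C4-C7, keeps its group and one hydrogen.

Which barrier is the lower is said only for gaps over 1.0 kcal/mol; for either member a barrier is the height above the reactant at its lowest located minimum; both levels use one set of geometries, optimised at B3LYP-D3(BJ)/def2-SVP; all barriers here are electronic energies in the gas phase.

At B3LYP-D3(BJ)/def2-SVP the barrier is 18.1 kcal/mol for the 3-nitrophenyl member and 18.9 kcal/mol for the carbamoyl member: 0.8 kcal/mol apart, and so too close to call.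

The barriers at B3LYP-D3(BJ)/def2-TZVP are 20.3 kcal/mol for the 3-nitrophenyl member and 21.4 kcal/mol for the carbamoyl member; the gap is 1.1 kcal/mol, and the lower barrier is the 3-nitrophenyl member's.

The change from B3LYP-D3(BJ)/def2-SVP to B3LYP-D3(BJ)/def2-TZVP moves the 3-nitrophenyl member's barrier by +2.2 kcal/mol and the carbamoyl member's by +2.5 kcal/mol; the gap, the carbamoyl member's barrier less the 3-nitrophenyl member's, goes from +0.8 kcal/mol to +1.1 kcal/mol: a move of 0.3 kcal/mol.

Over 164 counted pairs, made of 66 reactions of this class, 2.1 kcal/mol is the median size of a barrier's move and 0.2 kcal/mol that of a gap's; eight of ten gaps move by 0.4 kcal/mol or less; where the gap is called at B3LYP-D3(BJ)/def2-SVP, in 102 pairs, the order holds at B3LYP-D3(BJ)/def2-TZVP in 89, turns in none and is too close to call in 13; this pair is among those counted.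

With a further pair of the class in view, take the gap at B3LYP-D3(BJ)/def2-SVP as the estimate of the gap at B3LYP-D3(BJ)/def2-TZVP, usually to within 0.4 kcal/mol; the barriers themselves move at least twice as far: 2.1 kcal/mol in the median against 0.2 kcal/mol; what is counted is what the change of level does to a pair's gap, not the error of either level.

This pair's own move of the gap, 0.3 kcal/mol, lies within the 0.4 kcal/mol that covers eight cases of ten; the order of the two is too close to call at B3LYP-D3(BJ)/def2-SVP and called at B3LYP-D3(BJ)/def2-TZVP, with the 3-nitrophenyl member the lower.

How often such an estimate holds was counted on some computed cases of the class; for further cases it may hold less often.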